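`O=[C:3]=[CH:2]Br.CC(C)(C)[CH:6]=[O:4]`

The bonds to be made and broken lie between the labelled atoms C2, C3, C6 and O4 of the reaction as drawn: `O=[C:3]=[CH:2]Br.CC(C)(C)[CH:6]=[O:4]>>CC(C)(C)[C@@H:6]1[C@H:2](Br)[C:3](=O)[O:4]1`. As drawn, from left to right, this step is a [2+2] cycloaddition of a ketene with a carbonyl compound to a beta-lactone. On the left stands the ketene `O=[C:3]=[CH:2]Br`. Its central carbon, C3, is doubly bonded to C2 and to an oxygen, and C2 carries one bromine and one hydrogen. Beside it stands the aldehyde `CC(C)(C)[CH:6]=[O:4]`. Its C6 is doubly bonded to O4 and carries one hydrogen and a tert-butyl group, whose quaternary carbon, with its three methyl groups, is the direct neighbour of C6. On the right stands the product `CC(C)(C)[C@@H:6]1[C@H:2](Br)[C:3](=O)[O:4]1`.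

Each of the two new bonds links an atom of the ketene to an atom of the aldehyde. C2-C6 forms, joining the carbon that bears the bromine to the carbon that bears the tert-butyl group. C3-O4 forms, joining the central carbon of the ketene to the aldehyde oxygen. C2-C3 drops to a single bond, and C6-O4 drops to a single bond. Every pair of atoms bonded on the left of the arrow stays bonded on the right, and the drawn changes separate no two atoms.

C6, C2, C3 and O4 make up a four-membered ring in the product, in which O4 bridges C3 and C6. The substituents stay on the atoms that brought them: bromine and hydrogen on C2, the tert-butyl group and hydrogen on C6, and the second oxygen on C3, where it now stands as a carbonyl group outside the ring. The bromine and the tert-butyl group therefore sit on adjacent ring carbons. C2 and C6 are both drawn as stereocentres with a defined configuration. O4 carries no substituent in the product, only its two ring bonds.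

A path runs from the saddle point of this step down to both ends. How far have C2-C6 and C3-O4 come at that saddle point?

At B3LYP-D3(BJ)/def2-SVP in the gas phase: electronic energies, counted from the complex of the two partners; a bond's progress is the share made of its change in Wiberg bond order between the path's two ends. This step's barrier is 25.5 kcal/mol and its reaction energy -29.2 kcal/mol. The saddle point in numbers: C2-C6 2.46 Å (bond order 0.35) and C3-O4 1.52 Å (bond order 0.71). The 342 steps of its class, computed alike, have a median of 34% for how far the two forming bonds have come at the saddle point, and eight of ten lie between 29% and 41%; here it is 52% on the mean: this step lies over the upper end of that span. Halved at the median of their reaction energies, -30.7 kcal/mol, these steps show a median of 32% at the saddle points of the more downhill half and of 36% in the other half: 4 points apart, the more downhill half the less far along, but step by step the tie is weak (a correlation of +0.33 between reaction energy and progress; under +0.50): in this class the two halves do not part clearly; this step is of the less downhill half. Its class beside two others computed alike, in the order of their median reaction energies; each gives that median and the median of how far the bonds have come at the saddle points: a 1,3-dipolar cycloaddition of an azomethine ylide to an alkyne, 123 steps: -67.2 kcal/mol, 21%; this step's class, 342 steps: -30.7 kcal/mol, 34%; a 1,3-shift of a silyl group from nitrogen to oxygen, 46 steps: +9.2 kcal/mol, 51%. A next step of this step's class has 7 points to allow for around the class's median: eight of ten or more of its steps keep within that.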